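Notes to self on the loss of carbon monoxide from `CC(C)C[C:1]1=[CH:3][CH2:5][C:6](=[O:4])[CH2:9]1`. Start with what the drawing shows. The ring has five members: C1, C3, C5, C6 and C9. C6 is the carbonyl carbon and carries O4. Its two ring neighbours, C5 and C9, are both methylene groups. Across the ring from C6 sits the double bond between C1 and C3. C1 bears the isobutyl group, and C3 bears only a hydrogen. The ring is therefore not symmetric, although both bonds to C6 look alike at a glance.

The products are the diene `[CH2:5]=[CH:3][C:1](=[CH2:9])CC(C)C` and carbon monoxide, `[C-:6]#[O+:4]`. Two bonds break: C5-C6 breaks and C9-C6 breaks. In the drawn structures C5-C3 rises to a double bond, C1-C9 rises to a double bond, and C3-C1 drops to a single bond. The carbon-oxygen bond at C6 goes from double to triple as drawn.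

Now what one would say from the structures alone. The forecaster reasoned that two strong carbon-carbon single bonds must be stretched at once. It reasoned that the only compensation near the top would be the beginning of diene conjugation and a strengthening carbon-oxygen bond, so the barrier should be high. The forecaster argued that the alkyl group on C1 would stabilise the double bond growing toward C9, whereas the other new double bond would get no such help. C9-C6 was therefore expected to run slightly ahead of C5-C6. The forecaster pictured a single event with no intermediate, so the path should run in one stage. The saddle point was expected to lie about midway, with both bonds elongated but carbon monoxide not yet free.

On to the path itself. Conventions, said once: the level is B3LYP-D3(BJ)/def2-SVP in the gas phase and the energies are given in electronic energy, unless something else is named; a barrier is counted from the minimum at the reactant end of the path. Also, the charges are IAO charges and the bond orders are of Wiberg's kind, in the IAO basis.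

The thing to watch on the way up is the pair of bonds from C6 to its two methylene neighbours. Part of the way up, 26% into the stretch of the path in which the bonds change, the electronic energy at B3LYP-D3(BJ)/def2-SVP in the gas phase stands at 38.9 kcal/mol above the minimum at the reactant end of the path; C5-C6 is 1.85 Å long (bond order 0.74), C9-C6 is 1.83 Å long (0.75).

Next question: where is the top, and how high is it? In the calculation, the transition state comes at 51% of the stretch of the path in which the bonds change. The climb comes out as a barrier in electronic energy above the minimum at the reactant end of the path at B3LYP-D3(BJ)/def2-SVP in the gas phase that comes to 52.9 kcal/mol. A single-point energy on the same geometry yields a barrier in electronic energy above the minimum at the reactant end of the path at ωB97M-V/def2-TZVP//B3LYP-D3(BJ)/def2-SVP in the gas phase that comes to 55.3 kcal/mol. On the height, the blind forecast of 46.0 kcal/mol for the barrier in electronic energy above the minimum at the reactant end of the path at B3LYP-D3(BJ)/def2-SVP in the gas phase was 6.9 kcal/mol too low. As to the place of the saddle point, the blind forecast that the transition state would be central holds: judged by how far the bond changes have come, the transition state is central.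

What about the sequence of the two breaking bonds? C5-C6 reaches half of its change at 46% of the stretch of the path in which the bonds change, and C9-C6 reaches half of its change at 46% of that stretch. The blind forecast that C9-C6 would change before C5-C6 along the path does not hold: along the path C5-C6 and C9-C6 change together.

Beyond the top, look again at the same two distances, now with carbon monoxide leaving the four remaining ring carbons. On the product side, 74% into the stretch of the path in which the bonds change, the electronic energy at B3LYP-D3(BJ)/def2-SVP in the gas phase stands at 46.1 kcal/mol above the minimum at the reactant end of the path; C5-C6 is 2.40 Å long (bond order 0.15), C9-C6 is 2.38 Å long (0.16).

Remaining item, the shape of the path: the blind forecast that the path would run in one stage holds: along the path the bonds change in one stage.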